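`[Au+:3]<-1(<-[C:2](c2c(ccc(c2)C(c2cc3cc(Br)ccc3o2)=O)[NH2:5])#[C:4]1C)<-[P:1](C(C)(C)C)(C)C(C)(C)C`

How high is the barrier for this ring closure on gold? Start with the drawing, where the alkyne C2-C4 carries a methyl group on C4 and an aryl ring on C2. That ring holds the amino nitrogen N5 on the carbon beside the alkyne, and a bromobenzofuranyl ketone para to N5.

`[Au+:3]<-1(<-[C:2](c2c(ccc(c2)C(c2cc3cc(Br)ccc3o2)=O)[NH2:5])#[C:4]1C)<-[P:1](C(C)(C)C)(C)C(C)(C)C>>[Au:3](<-[P:1](C)(C(C)(C)C)C(C)(C)C)[C:2]1=[C:4](C)[NH2+:5]c2c1cc(C(c1oc3ccc(Br)cc3c1)=O)cc2`

An arrow marks a ligand atom that lends electrons to the metal, and arrows from neighbouring carbons stand together for one side-on hold. Here that unit is the alkyne C2-C4 on Au3. In the starting complex Au3 bears di-tert-butylmethylphosphine. As the drawing has it, C4-N5 forms while Au3-C4 breaks. What happens here is the attack of an ortho heteroatom on an aryl alkyne bound to gold. The system bears a single positive charge, and no counterion was included. OrbMol v2 (a neural network potential) gave the energies and structures. The new ring at the finish is five-membered and holds C2, C4, N5 and the aryl carbons that carry C2 and N5.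

The forecaster had the structures, the type of step, the method and a remark on the start, and no number. The forecaster began with the gold-phosphine unit, where it placed most of the cation, and judged that the strongly donating phosphine weakened alkyne activation a little while stabilising the vinyl gold product. It read N5 as a modest nucleophile, an aniline-type nitrogen whose lone pair the para acyl group drained. The forecaster judged the five-membered endo closure awkward, with the nitrogen reaching C4 across the ring while the alkyne bent, and it reasoned that the methyl group on C4 added slight hindrance yet helped hold positive charge as gold slipped toward C2. It therefore pictured a moderate barrier, much of it spent on slippage and bending. At the transition state it expected gold well on its way toward C2 and the new nitrogen bond still long, the forming ammonium being unfavourable until the charge had moved. For the product it weighed the new carbon-nitrogen sigma bond, the strong gold-carbon sigma bond and a nearly unstrained ring against a localised ammonium charge with no base nearby and a nitrogen cut off from conjugation with the ring, and it settled on a mildly exothermic step.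

Now the calculation. OrbMol v2 aims to copy ωB97M-V/def2-TZVPD, and a small network taught at that level on similar steps corrected the electronic energies. Zero-point energy is left out of the electronic energies. Gas-phase electronic energy is meant, measured from the first minimum. The answer to the question is an activation barrier of 15.8 kcal/mol. The barrier comes from a single initial conformer. The second minimum sits 3.6 kcal/mol below the first. On the barrier the forecaster offered 15.0 kcal/mol, which is 0.8 kcal/mol too low. On end minus start the forecaster named -4.0 kcal/mol, which is 0.4 kcal/mol too low.

Turn to the geometry. Au3-C2 is 2.30 Å at the outset, 2.11 Å at the top and 2.07 Å at the finish. C2-C4 is 1.22 Å at the outset, 1.26 Å at the top and 1.33 Å at the finish. The angle Au3-C2-C4 goes from 74° at the outset to 111° at the top and to 133° at the finish. The angle P1-Au3-C2 runs from 172° at the top to 173° at the finish. At the top C4-N5 is 2.32 Å, at the finish 1.53 Å. At the top Au3-C4 measures 2.82 Å; it is 2.30 Å at the outset and 3.13 Å at the finish. The guess for C4-N5 in the transition structure, 2.05 Å, came out 0.27 Å too short, and for Au3-C4 in the transition structure the forecast came to 2.70 Å, 0.12 Å too short.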